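How high is the barrier for closing this open chain into a triazole ring, and what does it tell me about the next such step?

Begin with what sits on the reacting atoms in `C1CC(/[N:8]=[CH:9]/[CH:1]=[N+:3]=[N-:2])C1>>C1CC([n:8]2[n:2][n:3][cH:1][cH:9]2)C1`. N8 is the imine nitrogen: it carries the cyclobutyl group and is double-bonded to C9. C9 bears one hydrogen and is joined to C1, the diazo carbon, which also bears one hydrogen. From C1 the chain runs through N3, with its positive formal charge, to the terminal N2, with its negative one. The step drawn here, read from left to right, is a ring closure of an alpha-diazoimine to a 1,2,3-triazole.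

The new bond is N8-N2, and it closes a five-membered ring of N8, C9, C1, N3 and N2. With the product drawn in localised bonds, N8-C9 and C1-N3 drop to single bonds and C9-C1 rises to a double bond. N8 now bears the cyclobutyl group and two ring neighbours, and the formal charges are gone.

Gas phase, electronic energies, barriers from the reactant at its lowest located minimum; the geometries come from B3LYP-D3(BJ)/def2-SVP. At B3LYP-D3(BJ)/def2-SVP this step's barrier is 7.5 kcal/mol, at B3LYP-D3(BJ)/def2-TZVP 8.8 kcal/mol: a move by +1.3 kcal/mol. Computed alike, 92 steps of its class show a median move of +1.1 kcal/mol; between +0.6 kcal/mol and +1.3 kcal/mol fall eight of ten moves: this step lies at the upper edge of that span. The class's median added to the barrier at B3LYP-D3(BJ)/def2-SVP estimates the barrier at B3LYP-D3(BJ)/def2-TZVP for a next step computed alike, 0.5 kcal/mol being the allowance: eight of ten or more of the steps counted came within the allowance. This step's own barriers, 7.5 kcal/mol at B3LYP-D3(BJ)/def2-SVP and 8.8 kcal/mol at B3LYP-D3(BJ)/def2-TZVP, differ by 1.3 kcal/mol; counting the median in, the sum is 8.6 kcal/mol, the distance 0.2 kcal/mol: within the allowance. This step belongs to the 92 steps counted.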